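Which bonds have to be made and which have to be broken to get from one side to the other in `COC(OC)[C:2]#[N+:1][CH-:8][C:5](C)=[CH2:4]>>COC(OC)[C:2]1=[N:1][CH:8]=[C:5](C)[CH2:4]1`, and what sits at the atoms involved?

As drawn, from left to right, this step is a 1,5-electrocyclisation of a C-vinyl nitrile ylide.

The one new bond is C2-C4. The reactant is an open chain with a formal positive charge on N1 and a formal negative charge on C8. In it, C2 carries a triple bond to N1 and a dimethoxymethyl group, a carbon bearing one hydrogen and two methoxy groups. C8 bears one hydrogen and links N1 to C5. C5 carries a methyl group and a double bond to C4, the methylene end of the chain. The product carries zero formal charges. It is a five-membered ring of four carbons and one nitrogen. On the way there, no atom leaves its partner outright: the lost bonds are one of the three between C2 and N1, which are drawn double in the product, and one of the two between C5 and C4. C5-C4 drops to a single bond, and C8-C5 rises to a double bond. C4 is now the ring's methylene group, bonded to C2 and C5.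

By reaction energy is meant the difference between the reactant and the product, each at its lowest located minimum; electronic energies in the gas phase are used throughout; both levels are run on one set of geometries, from B3LYP-D3(BJ)/def2-SVP. At B3LYP-D3(BJ)/def2-SVP this step's reaction energy is -43.3 kcal/mol; at ωB97M-V/def2-TZVP it is -50.9 kcal/mol; the shift is -7.6 kcal/mol. Within the class, over 99 counted steps, the median shift is -8.9 kcal/mol, with eight of ten between -9.8 kcal/mol and -7.5 kcal/mol; this step, one of those counted, lies inside that span. For a further step of this class, the reaction energy at ωB97M-V/def2-TZVP is estimated as the one at B3LYP-D3(BJ)/def2-SVP less 8.9 kcal/mol, usually to within 1.4 kcal/mol, as far as that span reaches from the median; it is the shift's spread that the margin measures: how near either level comes to the true value is another matter. Applied to this step, the rule turns -43.3 kcal/mol into -52.2 kcal/mol (less 8.9 kcal/mol), against -50.9 kcal/mol at ωB97M-V/def2-TZVP, a gap of 1.3 kcal/mol, inside the margin.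

How often such an estimate holds was counted on some computed cases of the class; for further cases it may hold less often.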